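Which groups sit on or next to the reacting atoms of `[CH:9]#[N+:8][NH-:3].COC(=O)c1ccc([C:5]#[CH:4])cc1>>COC(=O)c1ccc(-[c:5]2[nH:3][n:8][cH:9][cH:4]2)cc1`?

The step drawn here, read from left to right, is a 1,3-dipolar cycloaddition of a nitrile imine to an alkyne.

The nitrile imine `[CH:9]#[N+:8][NH-:3]` is a chain of three reacting atoms with hydrogen as its only substituent. C9 bears one hydrogen and is triple-bonded to N8. N8 stands between C9 and N3, bears no hydrogen and carries the positive formal charge. N3 bears one hydrogen and carries the negative formal charge.

What sits on the two carbons of the alkyne `COC(=O)c1ccc([C:5]#[CH:4])cc1`? C4 is the terminal carbon and bears one hydrogen. C5 bears a benzene ring, and that ring carries a methyl ester group at the position para to C5.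

Which end of the chain meets which end of the alkyne? Two bonds form. C9-C4 joins the carbon end of the chain to the terminal alkyne carbon, and N3-C5 joins the nitrogen end to the alkyne carbon that bears the benzene ring.

What is drawn on the product side? `COC(=O)c1ccc(-[c:5]2[nH:3][n:8][cH:9][cH:4]2)cc1` is a pyrazole, a five-membered ring with no formal charge, and its ring runs C5, N3, N8, C9, C4. C9-N8 and C4-C5, each drawn as a triple bond in its reactant, are drawn as ring bonds here. The benzene ring with its ester group stands on C5, next to the N3 that bears hydrogen.

A solvent model enters by single points alone, on the geometries optimised in the gas phase; the zero of every barrier is the separated molecules; all barriers rest on electronic energies from B3LYP-D3(BJ)/def2-SVP. This step has a barrier of 5.0 kcal/mol in the gas phase and one of 7.0 kcal/mol in a conductor-like polarizable continuum model of acetonitrile; that makes a shift of +2.0 kcal/mol. Taking the 341 counted steps of the class together, this change of medium moves the barrier by +2.1 kcal/mol in the median; +1.3 kcal/mol to +3.1 kcal/mol covers eight of ten steps; this step belongs to those counted and lies within that span. For a further step that belongs to this class, the estimate of the barrier in the conductor-like model of acetonitrile is the value in the gas phase plus 2.1 kcal/mol, plus or minus 1.0 kcal/mol (so far does the span reach from its median); that margin is on the change of medium alone. On the present step 5.0 kcal/mol plus 2.1 kcal/mol comes out at 7.1 kcal/mol; the barrier computed in the conductor-like model of acetonitrile is 7.0 kcal/mol; the two lie 0.1 kcal/mol apart, inside the margin; the barrier in the gas phase, left as it is, lies 2.0 kcal/mol from the value computed in the conductor-like model of acetonitrile.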